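The question is which bonds differ between the two sides of this step, and between which labelled atoms. In the drawing `COC(=O)[C@@:2]12[C@@H](C(F)(F)C(F)(F)F)C[C@@H:7]([CH:8]=[CH:4]1)[O:5][C:9]2=O>>COC(=O)[C:2]1=[CH:4][CH:8]=[CH:7]C[C@@H]1C(F)(F)C(F)(F)F.O=[C:9]=[O:5]`, C2 carries the methyl ester group, and its ring neighbour is the carbon with the pentafluoroethyl group; C7, the other reacting ring carbon, carries one hydrogen and is joined through a ring methylene to that same carbon. As drawn, from left to right, this step is a retro-Diels-Alder loss of carbon dioxide from the bicyclic adduct of a 2-pyrone and an alkene.

On the left stands one molecule, `COC(=O)[C@:2]12[CH:4]=[CH:8][C@H:7](C[C@@H]1C(F)(F)C(F)(F)F)[O:5][C:9]2=O`, in which C2 and C7 are the bridgeheads of three two-atom bridges. The first bridge is C4 and C8, joined by a double bond, with C4 on C2 and C8 on C7. The second is C9 and O5, with C9 on C2 and O5 on C7, and C9 also bears a carbonyl oxygen. The third is the pentafluoroethyl-bearing carbon and the methylene.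

On the right stand two molecules. One is `COC(=O)C1=CC=CC[C@@H]1C(F)(F)C(F)(F)F`, a six-membered carbon ring with two conjugated ring double bonds. The other is `O=[C:9]=[O:5]`, carbon dioxide, built from C9, O5 and the carbonyl oxygen of C9.

Two bonds break: C2-C9 and C7-O5. No bond forms between atoms that were apart on the left; what is new on the right are double bonds. C2-C4 rises to a double bond, C8-C7 rises to a double bond, and C4-C8 drops to a single bond. O5-C9 rises to a double bond. C2 and C7 are stereocentres as drawn on the left; on the right each is a double-bonded ring carbon and no stereocentre.

A reaction energy is the difference between the separate, relaxed molecules of the two sides; the energies are electronic, in the gas phase; both levels are run on one set of geometries, from B3LYP-D3(BJ)/def2-SVP. The reaction energy of this step is -9.6 kcal/mol at B3LYP-D3(BJ)/def2-SVP, -7.5 kcal/mol at ωB97M-V/def2-TZVP; that is a shift of +2.1 kcal/mol. In this class, with 384 steps counted, the same change of level shifts the reaction energy by +1.5 kcal/mol in the median, by +0.7 kcal/mol to +2.7 kcal/mol in eight of ten; this step, one of those counted, lies inside that span. For a further step in this class, its reaction energy at B3LYP-D3(BJ)/def2-SVP plus 1.5 kcal/mol stands for the one at ωB97M-V/def2-TZVP, usually to within 1.2 kcal/mol, that span's farthest reach from its median; what the margin covers is the shift's spread among the counted steps, not the error of either level. Applied to this step, the rule turns -9.6 kcal/mol into -8.1 kcal/mol (plus 1.5 kcal/mol), where ωB97M-V/def2-TZVP gives -7.5 kcal/mol, a gap of 0.6 kcal/mol, inside the margin.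

How often such an estimate holds was counted on some computed cases of the class; for further cases it may hold less often.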